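Reading `CCCc1cc[n:5]cc1.[CH2:9]1[O:3][O:6]1>>CCCc1cc[n+:5]([O-:3])cc1.[CH2:9]=[O:6]` from left to right, one bond has to be made, N5-O3, and two have to be broken, O3-O6 and O3-C9. The step drawn here, read from left to right, is an oxidation of a pyridine at nitrogen to its N-oxide by a dioxirane. The left side holds a six-membered ring with N5 as its one nitrogen and a propyl group on the ring carbon across from N5, beside a three-membered ring of C9, O3 and O6. On the right, O3 is bonded to N5 alone and bears a formal negative charge, while N5 bears a formal positive charge. C9 keeps O6 as its partner, and O6-C9 rises to a double bond. The three-membered ring is gone.

The saddle point of this oxygen transfer and the minima on both sides were optimised at B3LYP-D3(BJ)/def2-SVP. Two other levels enter as single points on those geometries: M06-2X/def2-TZVP and ωB97X-D/def2-TZVP. How high is the barrier to the transfer of O3 onto N5 at each of these levels? How far does the number differ from one level to the next? And what reaction energy belongs to each?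

For the numbers ahead, unless the sentence names something else, read every energy as electronic energy at B3LYP-D3(BJ)/def2-SVP in the gas phase and every barrier as measured from the separated molecules. The shifts come ahead of the barriers themselves. Going from B3LYP-D3(BJ)/def2-SVP to M06-2X/def2-TZVP//B3LYP-D3(BJ)/def2-SVP, in electronic energy in the gas phase, raises the barrier, counted from the separated molecules, by 14.0 kcal/mol. For the second single point, going from B3LYP-D3(BJ)/def2-SVP to ωB97X-D/def2-TZVP//B3LYP-D3(BJ)/def2-SVP, in electronic energy in the gas phase, raises the barrier, counted from the separated molecules, by 9.4 kcal/mol.

The climb itself now gets its numbers. The calculation starts from a barrier of 9.1 kcal/mol in electronic energy above the separated molecules at B3LYP-D3(BJ)/def2-SVP in the gas phase. Next comes a barrier of 23.1 kcal/mol in electronic energy above the separated molecules at M06-2X/def2-TZVP//B3LYP-D3(BJ)/def2-SVP in the gas phase. Last stands a barrier of 18.5 kcal/mol in electronic energy above the separated molecules at ωB97X-D/def2-TZVP//B3LYP-D3(BJ)/def2-SVP in the gas phase.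

What remains is the energy between the two sides of the step. The optimisation level opens this series with a -34.0 kcal/mol reaction energy in electronic energy between the separate, relaxed molecules of the two sides at B3LYP-D3(BJ)/def2-SVP in the gas phase. Next comes a -26.6 kcal/mol reaction energy in electronic energy between the separate, relaxed molecules of the two sides at M06-2X/def2-TZVP//B3LYP-D3(BJ)/def2-SVP in the gas phase. The series closes with a -29.6 kcal/mol reaction energy in electronic energy between the separate, relaxed molecules of the two sides at ωB97X-D/def2-TZVP//B3LYP-D3(BJ)/def2-SVP in the gas phase.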